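Question: for the rearrangement `N/[CH:3]=[C:6](/O)C[C:7](=O)[NH2:4]>>N[CH:3]([C:6]1(O)C[C:7]1=O)[NH2:4]`, how high is the barrier, how long are the two new bonds at the saddle point, and where on the path does the saddle point lie?

The forecaster could see the two drawn structures, `N/[CH:3]=[C:6](/O)C[C:7]([NH2:4])=O` and `N[CH:3]([NH2:4])[C:6]1(O)C[C:7]1=O`, the list of bonds that change, and the method to be used. No energy, no length and no geometry of the transition state was available to it. The drawings themselves say this. C7 is the carbonyl carbon of a primary amide, and N4 is its amino nitrogen. C6 carries the hydroxyl group and is double-bonded to C3, which carries an amino group. A methylene group links C6 to C7. In the product C7-C6 forms, so a three-membered ring with a keto group closes. N4-C3 forms, so C3 ends up with two amino groups. C7-N4 breaks. C6-C3 drops to a single bond. The four reacting atoms C3, C6, C7 and N4 make up a ring of four atoms at the transition state.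

From these drawings the forecaster reasoned toward the barrier. It reasoned that the amide nitrogen shares its lone pair with the carbonyl group, so that cutting this carbon-nitrogen bond with no outside help should be costly. The forecaster judged a neutral amide nitrogen to be a poor nucleophile. It mistakenly thought that C3 would be made a rich end of the double bond by its own amino group, which in fact feeds the far carbon, C6, and on that premise it expected that the nitrogen would find the approach unfavourable. The forecaster held that the hydroxyl and amino groups would give no aid, since it pictured no proton moving along. The barrier was therefore expected to be very high.

On the look of the saddle point, the forecaster argued that the small-ring ketone would be a costly product. The product was expected to lie well above the reactant. The forecaster concluded that the transition state should look like the product and come late on the path. Both new bonds were expected to be already fairly short there, with the nitrogen-carbon contact guessed as the shorter of the two.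

Now the geometry. At the saddle point the calculation gives lengths of 1.55 Å for C7-C6 and 1.91 Å for N4-C3 and 1.55 Å for C7-N4 at the transition state. For reference, the calculation puts C7-C6 at 1.49 Å at the product end of the path and N4-C3 at 1.47 Å, and the amide bond starts with C7-N4 at 1.36 Å at the reactant end of the path.

How far has each bond changed? Here charges are IAO charges and bond orders are Wiberg bond orders in the IAO basis, at B3LYP-D3(BJ)/def2-SVP. By this count, C7-C6 has covered 82% of the way to its product bond order at the transition state, and N4-C3 has covered 52% of the way to its product bond order. For the breaking bond, C7-N4 has covered 38% of the way to its product bond order. Between ring closure and amide cleavage, at the transition state, C7-C6 is further along than C7-N4. The calculation finds that on average the three forming and breaking bonds stand at 57% of their change in bond order at the transition state, and along the path the bonds change in one stage. The former double bond has a bond order of 1.01 for C6-C3 at the transition state. The charge on the carbon that receives the nitrogen goes from C3 with a charge of -0.10 e at the reactant end of the path to C3 with a charge of 0.12 e at the transition state.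

Now the energies: energies are given in electronic energy at M06-2X/def2-TZVP//B3LYP-D3(BJ)/def2-SVP in the gas phase, unless something else is named, and a barrier is counted from the minimum at the reactant end of the path. The calculation gives a 75.7 kcal/mol barrier in electronic energy above the minimum at the reactant end of the path at M06-2X/def2-TZVP//B3LYP-D3(BJ)/def2-SVP in the gas phase. Across the whole step it gives a reaction energy of 46.1 kcal/mol in electronic energy between the minima at the two ends of the path at M06-2X/def2-TZVP//B3LYP-D3(BJ)/def2-SVP in the gas phase.

The verdicts follow item by item. On the height, the blind forecast of 58.0 kcal/mol for the barrier in electronic energy above the minimum at the reactant end of the path at M06-2X/def2-TZVP//B3LYP-D3(BJ)/def2-SVP in the gas phase came out 17.7 kcal/mol too low. On the place of the saddle point, the blind forecast that the transition state would be late does not hold: the saddle point is central. On the ring-closing bond, the blind forecast of 2.05 Å for C7-C6 at the transition state came out 0.50 Å too long. On the bond from nitrogen to C3, the forecast of 1.95 Å for N4-C3 came out 0.04 Å too long, which counts as a hit.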